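Start with the drawing: `C/[N:4]=[C:1](\c1ccc(Br)cc1)[N:8]=[N+:2]=[N-:5]>>C[n:4]1[c:1](-c2ccc(Br)cc2)[n:8][n:2][n:5]1`. C1 is where the groups meet. It carries three neighbours: the nitrogen N4 through a double bond, a phenyl ring with a bromine on the ring carbon opposite the point of attachment, and the azide group through a single bond to N8. N4 has a methyl group as its one other substituent. The azide is the chain N8, N2, N5, with a formal plus charge drawn on N2 and a formal minus charge on N5, the free end of the chain. N5 and N2 bear no other group. Counting along the molecule from N4, the path runs through C1, then N8, then N2, and reaches N5 in four bonds.

The step drawn here, read from left to right, is an azide-tetrazole ring closure.

The change takes place within one molecule: the product holds the atoms of the reactant and nothing leaves. N4-N5 forms, joining the nitrogen that bears the methyl group to the free end of the azide chain. This is the one new bond as drawn, and the list of bonds that change holds none that breaks. The product is drawn with an aromatic ring. Written with localised bonds, that ring has N4-C1 and N8-N2 each dropping to a single bond, while C1-N8 rises to a double bond. N2-N5 stays in the molecule as a ring bond, right beside the new bond at N5.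

The product, `Cn1nnnc1-c1ccc(Br)cc1`, is a ring of five atoms, one carbon and four nitrogens. Neither formal charge of the azide remains in this drawing. The methyl group now sits on a ring nitrogen, and the bromophenyl group sits on the ring carbon next to it. The three remaining ring nitrogens carry no substituent. The bromine stays on its phenyl ring throughout, and the methyl group and the phenyl ring keep their attachments from start to end.

Counted from the minimum at the reactant end of the path, the energies are electronic, at B3LYP-D3(BJ)/def2-SVP in the gas phase; how far a bond has come is measured by the share made of its change in Wiberg bond order from end to end of the path. The step has a barrier of 13.0 kcal/mol and a reaction energy of -17.9 kcal/mol. The saddle point in numbers: N4-N5 2.19 Å (bond order 0.32). There the forming bond has come 23% of its way; in its class, 382 steps computed alike, the median is 36% and eight of ten lie between 23% and 39%: this step lies at the lower edge of that span, within a point of its end. Halved at the median of their reaction energies, +0.9 kcal/mol, these steps show a median of 25% at the saddle points of the half with the lower reaction energies and of 38% in the other half: in this class the bonds have come less far at the saddle points of the steps with the lower reaction energies; this step is of the half with the lower reaction energies. Beside two other classes computed alike, from the most downhill on, each with its median reaction energy and the median of how far the bonds have come at its saddle points: 166 steps of the kind an intramolecular Diels-Alder reaction: -36.3 kcal/mol, 35%; 174 steps of the kind a 6 pi electrocyclic ring closure: -22.7 kcal/mol, 40%; this step's own class, 382 steps: +0.9 kcal/mol, 36%. On a next step of this step's class allow for 13 points to either side of the class's median: eight of ten or more of its steps lie within that; less far the lower that next step's reaction energy. At the more reliable ωB97M-V/def2-TZVP the median reaction energy for this step's class would be about -5 kcal/mol in place of +0.9 kcal/mol, so over half of the steps counted for it are downhill, not uphill.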